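`CC(C)[C:4]1=[C:9](C#N)[C:6](=[O:3])[C:5](=[O:10])[O:1]1`

Let us start with what has to be made and broken: nothing is drawn as newly made, and two bonds have to break, O1-C5 and C5-C6, in the reaction `CC(C)[C:4]1=[C:9](C#N)[C:6](=[O:3])[C:5](=[O:10])[O:1]1>>CC(C)[C:4]([C:9](C#N)=[C:6]=[O:3])=[O:1].[C-:5]#[O+:10]`.

The step drawn here, read from left to right, is a loss of carbon monoxide from a furan-2,3-dione to an alpha-oxoketene.

We walk around the reactant `CC(C)[C:4]1=[C:9](C#N)[C:6](=[O:3])[C:5](=[O:10])[O:1]1` on the board. It is a five-membered ring: O1, C4, C9, C6 and C5, in that order, and back to O1. C5 holds O10 as a carbonyl group, and C6 holds O3 the same way. C4 carries the isopropyl group, C9 carries the cyano group, and C4 and C9 share the carbon-carbon double bond of the ring. C5 stands between O1 and C6, so both bonds that break meet at this one carbon.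

Cutting them frees C5 with O10 as `[C-:5]#[O+:10]`, where C5-O10 is drawn as a triple bond. What stays behind is the open chain `CC(C)[C:4]([C:9](C#N)=[C:6]=[O:3])=[O:1]`. The isopropyl group on C4 and the cyano group on C9 stay where they are in both drawings. Reading the two drawings against each other, O1-C4 rises to a double bond, C9-C4 drops to a single bond, and C6-C9 rises to a double bond. C6 keeps O3 and now stands between C9 and O3, with a double bond on each side.

That much the drawings give us. What they leave open we put as questions, one at a time, as we go along the path.

Two conventions go on the board now. Energies are given in electronic energy at B3LYP-D3(BJ)/def2-SVP in the gas phase and a barrier is counted from the minimum at the reactant end of the path, unless something else is named. The charges are IAO charges and the bond orders are of Wiberg's kind, in the IAO basis.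

We follow O1-C5 and C5-C6 on the climb. Once 25% of the stretch of the path in which the bonds change lies behind, the electronic energy at B3LYP-D3(BJ)/def2-SVP in the gas phase has come to 20.1 kcal/mol above the minimum at the reactant end of the path; O1-C5 measures 1.85 Å (bond order 0.46), C5-C6 measures 1.76 Å (0.69).

Do O1-C5 and C5-C6 change together, or one after the other? Along the path C5-C6 lags behind O1-C5. Each bond has its own mark: O1-C5 is half changed at 24% of the stretch of the path in which the bonds change, and C5-C6 is half changed at 43% of that stretch. The path runs in one stage.

How high is the top of the climb? The climb comes out as a 27.9 kcal/mol barrier above the minimum at the reactant end of the path, in electronic energy at B3LYP-D3(BJ)/def2-SVP in the gas phase. Beside it stands a 26.7 kcal/mol barrier above the minimum at the reactant end of the path, in electronic energy at ωB97M-V/def2-TZVP//B3LYP-D3(BJ)/def2-SVP in the gas phase.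

Where does the transition state lie? 55% of the stretch of the path in which the bonds change lies before the transition state. Judged by how far the bond changes have come at the transition state, 74% on average (under 40% early, over 60% late), the transition state is late; the per cent of the stretch says where it lies on the way, which is another measure.

Now we read O1-C5 and C5-C6 once more. Once 100% of the stretch of the path in which the bonds change lies behind, the electronic energy at B3LYP-D3(BJ)/def2-SVP in the gas phase has come to 24.8 kcal/mol above the minimum at the reactant end of the path; O1-C5 measures 2.52 Å (bond order 0.06), C5-C6 measures 2.75 Å (0.04).

The path goes on beyond the point at 100% of that stretch: the energy there is still 5.2 kcal/mol above the minimum at the product end of the path.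

For the whole step the calculation gives a reaction energy that comes to 19.6 kcal/mol between the minima at the two ends of the path, in electronic energy at B3LYP-D3(BJ)/def2-SVP in the gas phase.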